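Take a look at the two partners, and start with `c1ccc([N-:6][N+:9]#[CH:2])cc1`. What sits on N6? A phenyl group, and N6 carries the formal minus charge. Next to it stands N9 with the formal plus charge, joined to C2 by a triple bond. And what does C2 hold besides? One hydrogen, nothing else. Now you turn to `CO[C:4](C)=[CH2:3]`. Here C4 bears two groups, a methoxy group and a methyl group, and the double bond links it to C3, a methylene end with its two hydrogens.

Put the two sides next to each other: `c1ccc([N-:6][N+:9]#[CH:2])cc1.CO[C:4](C)=[CH2:3]>>CO[C@@:4]1(C)[CH:2]=[N:9][N:6](c2ccccc2)[CH2:3]1`. The step drawn here, read from left to right, is a 1,3-dipolar cycloaddition of a nitrile imine to an alkene.

What can you read off the drawing? Two bonds form, C2-C4 and N6-C3, and they close a ring of five atoms, running C4, C2, N9, N6, C3. C4-C3 drops to a single bond. C2-N9 is drawn triple on the left and double on the right. The formal charges are gone from the drawing on the right. The phenyl group stays on N6. C4 then carries four different neighbours: the methoxy group, the methyl group, C2 and C3. All of this comes from the drawing alone. What stays open is the energy of the step and the place of its transition state, so you need the calculation now, and two conventions for reading it.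

What follows is electronic energy at B3LYP-D3(BJ)/def2-SVP in the gas phase, with each barrier counted from the complex of the two partners, wherever nothing else is named. The bond orders are of Wiberg's kind, in the IAO basis and the charges are IAO charges.

Where does the transition state lie? The transition state comes at 31% of the stretch of the path in which the bonds change. Watch the pairs C2, C4 and N6, C3 along the path. 31% of the way along the stretch of the path in which the bonds change, the electronic energy at B3LYP-D3(BJ)/def2-SVP in the gas phase lies 15.7 kcal/mol above the complex of the two partners; C2-C4 measures 2.21 Å (bond order 0.29), N6-C3 measures 2.42 Å (0.23). How far have the two forming bonds come at the transition state? At the transition state the two forming bonds stand, on average, at 27% of their change in bond order; under 40% counts as early and over 60% as late, so it is early; the per cent of the stretch measures something else, the place on the way. How high is the climb to it? The calculation puts it at a 15.7 kcal/mol barrier at B3LYP-D3(BJ)/def2-SVP in the gas phase, in electronic energy, above the complex of the two partners; beside it stands an 18.5 kcal/mol barrier at ωB97M-V/def2-TZVP//B3LYP-D3(BJ)/def2-SVP in the gas phase, in electronic energy, above the complex of the two partners. The path runs in one stage.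

Go on along the path and look again at C2-C4 and N6-C3. 97% of the way along the stretch of the path in which the bonds change, the electronic energy at B3LYP-D3(BJ)/def2-SVP in the gas phase lies 29.3 kcal/mol below the complex of the two partners; C2-C4 measures 1.53 Å (bond order 0.95), N6-C3 measures 1.71 Å (0.87). Note that the point at 97% of that stretch is not the path's end: its energy stands 22.1 kcal/mol above the minimum at the product end of the path. The step as a whole comes with a reaction energy of -51.4 kcal/mol at B3LYP-D3(BJ)/def2-SVP in the gas phase, in electronic energy, between the minima at the two ends of the path.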